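Reading the groups off `C/[N+:7]([CH2-:4])=[CH:8]\C#N.CO[CH:1]=[CH2:2]>>CO[C@@H:1]1[CH2:4][N:7](C)[C@@H:8](C#N)[CH2:2]1`, start at the dipole. It has a cyano group and one hydrogen on C8, and C8 is double-bonded to N7. N7 carries a methyl group and the formal positive charge, and its other neighbour, C4, is a methylene carbon with the formal negative charge. On the alkene, C1 bears a methoxy group and one hydrogen, while C2 is a methylene end with only hydrogens on it.

As drawn, from left to right, this step is a 1,3-dipolar cycloaddition of an azomethine ylide to an alkene.

Two new carbon-carbon bonds are needed. C8-C2 forms between the cyano-bearing carbon and the methylene end of the alkene, and C4-C1 forms between the methylene carbon of the dipole and the methoxy-bearing carbon. C2-C1 drops to a single bond, as does N7-C8. The product `CO[C@H:1]1[CH2:2][C@H:8](C#N)[N:7](C)[CH2:4]1` is a five-membered ring of four carbons and one nitrogen. Both formal charges are gone from it: N7 is now a neutral tertiary amine nitrogen, and the cyano and methoxy groups sit on ring carbons C8 and C1, with C2 between them.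

Counted from the separated molecules: electronic energies, gas phase, geometries from B3LYP-D3(BJ)/def2-SVP throughout. At M06-2X/def2-TZVP this step's barrier is 7.0 kcal/mol, at ωB97M-V/def2-TZVP 6.6 kcal/mol: a move by -0.4 kcal/mol. Eight of ten of the 61 steps of its class computed alike show a move between -0.7 kcal/mol and 0.0 kcal/mol, with a median of -0.3 kcal/mol: this step lies inside that span. The class's median move is small, -0.3 kcal/mol, so it is the allowance that counts; the barrier at ωB97M-V/def2-TZVP of a next step computed alike is estimated by its barrier at M06-2X/def2-TZVP with the class's median added, give or take 0.4 kcal/mol: in the class itself that held for eight of ten or more of the steps. Left as it stands, this step's 7.0 kcal/mol at M06-2X/def2-TZVP lies 0.4 kcal/mol from its barrier at ωB97M-V/def2-TZVP; once the median is added the distance is 0.1 kcal/mol (the sum: 6.7 kcal/mol): within the allowance. This step belongs to the 61 steps counted.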